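What becomes of this four-membered ring when it comes apart, and how do I read the numbers for that step?

Start with the groups in the drawing: `N#CC/C=[C:8]1\[CH2:4][C:2](=O)[O:6]1>>N#CCC=[C:8]=[O:6].O=[C:2]=[CH2:4]`. In the reactant, `N#CC/C=[C:8]1\[CH2:4][C:2](=O)[O:6]1`, C2 carries a carbonyl oxygen outside the ring, C4 is a methylene carbon, and C8 carries an exocyclic double bond to a carbon bearing a cyanomethyl group. As drawn, from left to right, this step is a [2+2] cycloreversion of a 4-alkylidene beta-lactone to two ketenes.

The ring holds four atoms: C2, C4, C8 and O6. Two of its bonds are lost: C4-C8 breaks and C2-O6 breaks, and these two bonds share no atom. No bond joins atoms that were apart in the reactant. On the product side, C4-C2 rises to a double bond and O6-C8 rises to a double bond. C2 and C4 end up in `[CH2:4]=[C:2]=O`, a ketene with C4 as its methylene end and C2 as its middle carbon. C8 and O6 end up in `N#CCC=[C:8]=[O:6]`, a ketene with the former ring oxygen O6 at one end and the carbon bearing the cyanomethyl group at the other.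

The level is B3LYP-D3(BJ)/def2-SVP in the gas phase, for geometries and harmonic frequencies too; for both reaction energies the reactant side's energy is taken off the product side's: a difference between the separate, relaxed molecules of the two sides; in this class one molecule becomes two; each species counts as an ideal gas at 1 atm, 298.15 K. This step's reaction energy: 30.1 kcal/mol in electronic energy, 12.8 kcal/mol in free energy; the correction is -17.3 kcal/mol. One molecule ends as two, so vibration has turned into free motion: the entropy term alone comes to -13.6 kcal/mol; the rest of the correction, -3.7 kcal/mol, is zero-point energy and thermal enthalpy. Taking every class together, over 8,144 computed steps in which one molecule becomes two, none larger than 24 non-hydrogen atoms, the middle one of the corrections is -15.1 kcal/mol; four in five stay between -17.1 kcal/mol and -13.3 kcal/mol; where no class is known, take 15.1 kcal/mol off the electronic reaction energy and keep a margin of 2.0 kcal/mol. That margin comes from the steps counted, most of which lose a small molecule, and does not hold for every class: many steps that split a molecule take off about 18 kcal/mol. Within the class, over 54 counted steps, the correction has its median at -17.2 kcal/mol; -17.7 kcal/mol to -16.9 kcal/mol holds four of five; this step lies inside that range. Knowing the class sharpens the estimate: take 17.2 kcal/mol off the electronic reaction energy of a further step to reach the one in free energy, margin 0.5 kcal/mol, that range's farthest reach from its median; neither margin says how accurate a reaction energy is at this level: each measures the spread of the correction. On this step the coarser rule gives 15.0 kcal/mol against 12.8 kcal/mol computed: 2.2 kcal/mol apart, outside the coarser rule's margin of 2.0 kcal/mol. The class's rule yields 30.1 kcal/mol less 17.2 kcal/mol, that is 12.9 kcal/mol, and leaves 0.1 kcal/mol to the computed 12.8 kcal/mol: inside the class's margin of 0.5 kcal/mol; here the class's rule comes nearer.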